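`N#Cc1ccc([C@@H:4]([O:5][CH:1]=[CH2:3])[CH:9]=[CH2:8])cc1`

The carbon C4 of `[CH2:3]=[CH:1][O:5][C@@H:4]([CH:9]=[CH2:8])c1ccc(C#N)cc1` is a stereogenic centre with four different substituents: one hydrogen, the oxygen O5, a vinyl group made up of C9 and its methylene end C8, and a benzene ring that carries a cyano group para to C4. On its other side O5 bears a second vinyl group: C1, which holds one hydrogen, is attached to O5 and doubly bonded to the methylene end C3. The molecule is therefore an ether with two alkene units. Read along the atoms, C3, C1, O5, C4, C9 and C8 make up an open chain of six atoms, and its two ends are the methylene carbons C3 and C8. The only substituent on this chain other than hydrogen is the cyano-bearing ring on C4. No bond of the benzene ring or of the cyano group changes in the reaction. The two ends of the chain are joined as C3-C8 forms, and in the same step O5-C4 breaks. At the transition state the six reacting atoms form a ring, chair in shape. C1-O5 rises to a double bond and C4-C9 rises to a double bond, while C3-C1 drops to a single bond and C9-C8 drops to a single bond. The product, `N#Cc1ccc(/[CH:4]=[CH:9]/[CH2:8][CH2:3][CH:1]=[O:5])cc1`, is an isomer of the ether and an open-chain aldehyde of five chain carbons. C1 is now the aldehyde carbon, with O5 as its carbonyl oxygen, and C3 and C8 are two adjacent methylene groups. C4 and C9 share an (E) double bond. C4 keeps its hydrogen and the benzene ring, with the cyano group still para, and it is no longer a stereogenic centre.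

For this reaction's class there is a card, counted over 43 reactions that we computed ourselves; as drawn, each is a Claisen-type [3,3]-sigmatropic rearrangement of an allyl vinyl or allyl aryl ether, sulfide or amine, and each has a path that joins its two ends; all of them are computed here along the path that passes through a chair-shaped saddle point and forms the new stereogenic double bond in the (E) form, and start from a 4-substituted allyl vinyl ether. The level is ωB97M-V/def2-TZVP//B3LYP-D3(BJ)/def2-SVP in the gas phase, the energies are electronic, and a barrier counts from the minimum at the reactant end of the path. The card's median barrier is 29.3 kcal/mol, and eight of ten of its barriers lie between 27.7 kcal/mol and 30.9 kcal/mol. Tried on its own members, each left out in turn, the median of the others misses the calculated barrier by 1.2 kcal/mol on the mean; 86% of these estimates lie within two kcal/mol. The card's estimate for this reaction, made without it, comes to 29.3 kcal/mol. The calculation gives a barrier of 29.0 kcal/mol. Against the card's middle eight tenths this barrier lies inside the span. The estimate missed by 0.3 kcal/mol, too high; that is smaller than the card's mean error of 1.2 kcal/mol. At the saddle point, for C3-C8 the card's middle eight tenths run from 2.38 Å to 2.52 Å, the card's estimate is 2.48 Å, the calculated length 2.50 Å; for O5-C4 the card's middle eight tenths run from 1.92 Å to 1.97 Å, the card's estimate is 1.95 Å, the calculated length 1.94 Å. Judged by how far the bond changes have come, the transition state is central.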